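Which bonds change in the step `C[C:1](N)=[O:2].C[CH2:4]O>>C[C@@:1](N)([OH:2])[C@H:4](C)O`, what barrier does that step have in two kinds of calculation, where does it stand among the steps of its class, and what is to be allowed for on a next step of that class?

C4-C1 forms, H4-O2 forms, C4-H4 breaks, and C1-O2 drops to a single bond. By its class are meant the steps of two public data sets, computed anew, that share its pattern of bonds formed, broken and changed in order between the same elements.

One reactant is acetamide, `C[C:1](N)=[O:2]`, and the other is ethanol, `C[CH2:4]O`. In acetamide, C1 is the carbonyl carbon: it carries a methyl group and an amino group, and it is joined to O2 by a double bond. O2 is bonded to C1 alone and carries no hydrogen. In ethanol, C4 is the carbon that carries the hydroxyl group; its other neighbours are a methyl group, H4 and a second hydrogen. Neither the hydroxyl oxygen of ethanol nor the nitrogen of acetamide carries a label, and no bond to either of them stands among the bonds that change. H4 passes from C4 to O2. At the saddle point the reacting atoms C1, O2, H4 and C4 form a ring of four atoms.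

The product is `C[C@H:4](O)[C@:1](C)(N)[OH:2]`, one molecule built from both reactants. New in it are the carbon-carbon bond C4-C1 and the hydroxyl group on C1, made up of O2 and H4. C1 now bears a methyl group, an amino group, that hydroxyl group and C4; C4 bears a methyl group, a hydroxyl group, one hydrogen and C1. Both carbons are drawn as stereocentres, each with its configuration specified.

Counted from the separated molecules: electronic energies, gas phase, geometries from B3LYP-D3(BJ)/def2-SVP throughout. 79.1 kcal/mol at B3LYP/def2-SVP, 73.2 kcal/mol at B3LYP-D3(BJ)/def2-SVP: this step's barrier moves by -5.9 kcal/mol between the two. Over 89 steps of the class, computed alike, that change has a median of -4.8 kcal/mol; its middle eight tenths run from -6.6 kcal/mol to -3.8 kcal/mol: this step lies inside that span. The barrier at B3LYP/def2-SVP with the class's median added came within 1.8 kcal/mol of the barrier at B3LYP-D3(BJ)/def2-SVP in eight of ten or more of these steps: allow for as much on a next step of the class. This step's own sum, 74.3 kcal/mol, misses its barrier at B3LYP-D3(BJ)/def2-SVP by 1.1 kcal/mol: within the allowance; without the median added the miss is 5.9 kcal/mol; this step is itself among the 89 steps counted.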